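In `C[NH:9][NH:7][NH:3][CH2:8]C>>C[CH3:8].C/[N:9]=[NH+:7]/[NH-:3]`, three nitrogen atoms form a chain, N9-N7-N3. N9 bears a methyl group and H9, N7 bears one hydrogen, and N3 bears one hydrogen and an ethyl group, whose methylene carbon is C8. H9 starts on N9 at one end of the chain, and C8 sits on N3 at the other end, with N7 between the two nitrogen atoms. Comparing the two sides of the reaction, C8-N3 breaks, N9-H9 breaks and C8-H9 forms. The ethyl group leaves with H9 as `C[CH3:8]`. The three nitrogen atoms stay linked in `C/[N:9]=[NH+:7]/[NH-:3]`, where N7-N9 rises to a double bond, N7 carries a positive formal charge and N3 a negative one. At the saddle point, C8, H9, N9, N7 and N3 form a ring of five atoms.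

The saddle point and the minima on both sides were optimised at B3LYP-D3(BJ)/def2-SVP in the gas phase, and every other level here is a single point on those geometries. How high is the barrier of this step, and how far does the number differ from level to level? What does the reaction energy come to at each level? Barriers are counted from the minimum at the reactant end of the path; unless something else is named they are given in electronic energy, in the gas phase, at B3LYP-D3(BJ)/def2-SVP.

The shifts come first. With the basis set kept, going from B3LYP-D3(BJ)/def2-SVP to B3LYP/def2-SVP//B3LYP-D3(BJ)/def2-SVP, in electronic energy in the gas phase, raises the barrier, counted from the minimum at the reactant end of the path, by 1.4 kcal/mol. Turning to another functional and another basis set, going from B3LYP-D3(BJ)/def2-SVP to M06-2X/def2-TZVP//B3LYP-D3(BJ)/def2-SVP, in electronic energy in the gas phase, raises the barrier, counted from the minimum at the reactant end of the path, by 9.4 kcal/mol. For the remaining level, going from B3LYP-D3(BJ)/def2-SVP to ωB97M-V/def2-TZVP//B3LYP-D3(BJ)/def2-SVP, in electronic energy in the gas phase, raises the barrier, counted from the minimum at the reactant end of the path, by 8.4 kcal/mol.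

And the barriers themselves? On the geometries optimised at B3LYP-D3(BJ)/def2-SVP, the saddle point's and those of the minima on both sides, the barrier in electronic energy above the minimum at the reactant end of the path in the gas phase comes to 59.8 kcal/mol at B3LYP-D3(BJ)/def2-SVP, 61.2 kcal/mol at B3LYP/def2-SVP, 69.2 kcal/mol at M06-2X/def2-TZVP and 68.1 kcal/mol at ωB97M-V/def2-TZVP.

Now the two ends of the path, the minimum of `CCNNNC` and the minimum of the products. The geometry's own level yields a reaction energy in electronic energy between the minima at the two ends of the path at B3LYP-D3(BJ)/def2-SVP in the gas phase that comes to 9.9 kcal/mol. One single point on those minima yields a reaction energy in electronic energy between the minima at the two ends of the path at B3LYP/def2-SVP//B3LYP-D3(BJ)/def2-SVP in the gas phase that comes to 9.1 kcal/mol. A second yields a reaction energy in electronic energy between the minima at the two ends of the path at M06-2X/def2-TZVP//B3LYP-D3(BJ)/def2-SVP in the gas phase that comes to 15.5 kcal/mol. The third yields a reaction energy in electronic energy between the minima at the two ends of the path at ωB97M-V/def2-TZVP//B3LYP-D3(BJ)/def2-SVP in the gas phase that comes to 14.7 kcal/mol.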